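`CC[C:7]#[N+:9][CH2-:5].O=C(C(F)(F)F)[C:3]1=[CH:6]CCC1`

Two bonds have to be made here, C7-C3 and C5-C6, in the step drawn as `CC[C:7]#[N+:9][CH2-:5].O=C(C(F)(F)F)[C:3]1=[CH:6]CCC1>>CC[C:7]1=[N:9][CH2:5][C@H:6]2CCC[C@@:3]12C(=O)C(F)(F)F`. The double bond C3-C6 of the alkene drops to a single bond, and the triple bond C7-N9 drops to a double bond.

Take the partners one at a time. The first is `[CH2-:5][N+:9]#[C:7]CC`, and in the labelled drawing C7 carries the ethyl group and is joined to N9 by a triple bond. N9 has the formal plus charge and carries C5, a methylene end with the formal minus charge. The second partner is `O=C([C:3]1=[CH:6]CCC1)C(F)(F)F`, a five-membered carbon ring with one double bond in it. That double bond joins C3 and C6. C3 carries the ketone group, whose other side is a trifluoromethyl group, and C6 carries a hydrogen. Reading the labels across the arrow, C7 ends up joined to C3, and C5 to C6. The ethyl group on C7 and the ketone group on C3 stay in place in the drawn product. That product, `CCC1=NC[C@H]2CCC[C@@]12C(=O)C(F)(F)F`, has two five-membered rings that share one bond.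

The step drawn here, read from left to right, is a 1,3-dipolar cycloaddition of a nitrile ylide to an alkene.

Anyone planning around this step needs three things from the calculation: the height of the climb, its place on the path, and the order in which the new bonds come.

Throughout, bond orders are Wiberg bond orders in the IAO basis and charges are IAO charges. For the energies, the level is B3LYP-D3(BJ)/def2-SVP in the gas phase, the energies are given in electronic energy and a barrier is counted from the complex of the two partners, unless something else is named.

Take C7-C3 and C5-C6: 2% of the way along the stretch of the path in which the bonds change, the electronic energy at B3LYP-D3(BJ)/def2-SVP in the gas phase lies 1.0 kcal/mol above the complex of the two partners; C7-C3 measures 2.74 Å (bond order 0.04), C5-C6 measures 2.72 Å (0.13).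

Where does the transition state lie? The transition state is reached at 18% of the stretch of the path in which the bonds change. How high is the climb to it? The calculation gives a 1.9 kcal/mol barrier above the complex of the two partners, in electronic energy at B3LYP-D3(BJ)/def2-SVP in the gas phase. Beside it stands a 2.4 kcal/mol barrier above the complex of the two partners, in electronic energy at ωB97M-V/def2-TZVP//B3LYP-D3(BJ)/def2-SVP in the gas phase.

Do the two new bonds change together or one after the other? Along the path C5-C6 changes before C7-C3. At what point of the stretch does each of them reach half of its change? C5-C6 reaches half of its change at 33% of the stretch of the path in which the bonds change, and C7-C3 reaches half of its change at 67% of that stretch. Which of the two has come further at the transition state? At the transition state, C5-C6 is further along than C7-C3. How far have the bond changes come there on average? Judged by how far the bond changes have come at the transition state, 15% on average (under 40% early, over 60% late), the transition state is early; the per cent of the stretch says where it lies on the way, which is another measure. The path runs in one stage.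

Now look again at C7-C3 and C5-C6: 99% of the way along the stretch of the path in which the bonds change, the electronic energy at B3LYP-D3(BJ)/def2-SVP in the gas phase lies 44.6 kcal/mol below the complex of the two partners; C7-C3 measures 1.66 Å (bond order 0.85), C5-C6 measures 1.56 Å (0.97). The path goes on beyond the point at 99% of that stretch: the energy there is still 14.2 kcal/mol above the minimum at the product end of the path. As a whole, the step comes with a reaction energy of -58.8 kcal/mol between the minima at the two ends of the path, in electronic energy at B3LYP-D3(BJ)/def2-SVP in the gas phase. With the geometries unchanged, a better level, ωB97M-V/def2-TZVP, gives this step a reaction energy of -69.4 kcal/mol.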